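The forecaster could see the two reactants, `[H][H]` and `NNN=C=O`, the product `NN/N=C/O`, and the list of bonds that change. It could see no length, no charge and no energy from any calculation. Written with labels on the reacting atoms, the step is `[H][H].NNN=[C:4]=[O:2]>>NN/N=[CH:4]/[OH:2]`.

What the drawings say is plain enough. Hydrogen adds across the carbon-oxygen double bond at the end of the cumulated chain. C4-Ha forms, O2-Hb forms, and Hb-Ha breaks. C4-O2 drops to a single bond, while the nitrogen-carbon double bond next to it is drawn double on both sides. The four reacting atoms C4, O2, Hb and Ha make up a ring of four at the transition state, and one molecule stands on the product side.

From there the forecaster reasoned toward a barrier. It thought that a four-membered arrangement of this kind should be costly, since the bond in hydrogen was thought to be strong and nonpolar. It argued that the two hydrogen atoms would have to be handed over in different directions at once, so that overlap should be poor where the hydrogen molecule is stretched. The forecaster pictured Ha as hydride-like and Hb as proton-like. In the forecaster's view the carbon should take up a hydride fairly willingly, and the oxygen should take up a proton reasonably well. It reasoned that the hydrazino group on nitrogen would push electron density into the chain, and that this should make the carbon somewhat poorer at taking the hydride. It expected the climb to be out of thermal reach.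

On the look of the transition state, the forecaster expected the carbon-hydrogen contact to be still long, because it thought the hydride half would be the harder one. It expected the oxygen-hydrogen bond to be closer to its final length, since it judged the proton half to be easier. The forecaster judged that bond making overall would stand about in the middle, and so it guessed a central transition state.

The RGD1 data set reports no path followed from this saddle point at a DFT level; it assigned the saddle point to this reaction with a trained classifier. The saddle point and the energies are the set's: electronic energies at B3LYP-D3/TZVP in the gas phase, each side as the set optimised it, each molecule on its own. Ours, at B3LYP-D3(BJ)/def2-SVP on the set's geometries, are the bond orders (Wiberg, IAO basis) and the IAO charges.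

The geometry of the four-membered ring comes first. The saddle point shows C4-Ha at 1.38 Å and O2-Hb at 1.36 Å and Hb-Ha at 1.02 Å at the transition state. The bond orders go with these distances: the calculation gives a bond order of 0.40 for C4-Ha and a bond order of 0.28 for Hb-Ha. On the two new bonds, the bond order of O2-Hb at the transition state, 0.23, is smaller than that of C4-Ha, 0.40. The carbon-oxygen bond of the ring shows a bond order of 1.37 for C4-O2 at the transition state. On how much of its change each bond has made: Hb-Ha has made 72% of its change in bond order, and C4-Ha has made 44% of its change in bond order. For the bond to oxygen, O2-Hb has made 26% of its change in bond order. So the forecaster's guess that O2-Hb would be nearer completion than C4-Ha does not hold. On the breaking bond and the new bond to carbon: Hb-Ha is further along than C4-Ha at the transition state. As an average, the three forming and breaking bonds have made 47% of their change in bond order on average at the transition state, and the calculation gives a synchronicity of 0.74 at the transition state.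

The charges say how the two hydrogen atoms differ. The calculation finds Ha with a charge of -0.02 e at the transition state and Hb with a charge of 0.34 e. Their two ring neighbours are C4 with a charge of 0.36 e and O2 with a charge of -0.49 e.

Now the energies. The calculation gives a barrier of 64.1 kcal/mol above the separate reactants. For the whole step it gives a -16.2 kcal/mol reaction energy. For the back reaction it gives an 80.2 kcal/mol reverse barrier above the product.

That leaves the four verdicts. On the new bond to carbon: the blind forecast of 1.55 Å for C4-Ha at the transition state came out 0.17 Å too long. On the new bond to oxygen: the forecast of 1.30 Å for O2-Hb came out 0.06 Å too short, which counts as a hit. On the position of the transition state: the blind forecast that the transition state would be central holds: the transition state is central. On the height of the climb: the blind forecast of 62.0 kcal/mol for the barrier came out 2.1 kcal/mol too low.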